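`COC(OC)[C:7](C(OC)OC)=[O+:3][O-:9].[OH2:8]`

Two dimethoxymethyl groups sit on C7, the carbon of the carbonyl oxide, and each of them is a carbon bearing two methoxy groups and one hydrogen, in the reaction as drawn: `COC(OC)[C:7](C(OC)OC)=[O+:3][O-:9].[OH2:8]>>COC(OC)[C:7](C(OC)OC)([O:3][OH:9])[OH:8]`. The step drawn here, read from left to right, is an addition of the O-H bond of a single water or alcohol molecule across a carbonyl oxide, computed in the gas phase. The left side holds two molecules. The first is the carbonyl oxide `COC(OC)[C:7](=[O+:3][O-:9])C(OC)OC`, in which C7 is double-bonded to O3, O3 carries a formal positive charge, and the terminal O9 carries a formal negative charge. Neither O3 nor O9 bears a hydrogen on this side. The second is water `[OH2:8]`, whose oxygen O8 holds H8 and one further hydrogen. The right side holds one molecule, `COC(OC)[C:7]([OH:8])([O:3][OH:9])C(OC)OC`, a neutral hydroperoxide with a formal charge on no atom. In it C7 bears a hydroxyl group through O8 and a hydroperoxy group through O3, with O9 carrying the former H8. Two bonds form: C7-O8 and O9-H8. One bond breaks: O8-H8. C7-O3 drops to a single bond. The formal charges of O3 and O9 are gone. Both reaction energies are taken between the separate, relaxed molecules of the two sides, the reactant side's energy being taken off the product side's; everything here is at B3LYP-D3(BJ)/def2-SVP in the gas phase, the geometries and harmonic frequencies too; the class is one in which two molecules become one. The correction of this step is +4.5 kcal/mol: its reaction energy is -56.8 kcal/mol in electronic energy and -52.3 kcal/mol with zero-point energy. The correction is a change in zero-point energy, the energy that every vibration keeps even at absolute zero: where two molecules join, part of their translation and rotation turns into new vibrations, which add to the product side's zero-point energy. Over all 22,029 computed steps in which two molecules become one, whatever their class, none larger than 28 non-hydrogen atoms, the corrections centre on a median of +4.5 kcal/mol, with four in five between +3.4 kcal/mol and +5.6 kcal/mol; where no class is known, add 4.5 kcal/mol to the electronic reaction energy and keep a margin of 1.1 kcal/mol. That margin comes from the classes counted, most of them cycloadditions, and holds less often outside them. Counting this class alone, 95 steps give a median correction of +3.7 kcal/mol, four in five between +2.9 kcal/mol and +4.9 kcal/mol; the step told here stands inside that range. To estimate the reaction energy with zero-point energy of a further step of this class, add 3.7 kcal/mol to its electronic reaction energy and allow 1.2 kcal/mol (how far that range reaches from its median); neither margin says how accurate a reaction energy is at this level: each measures the spread of the correction. On this step the rule by the count of molecules gives -52.3 kcal/mol, which is the computed value to the tenth. Worked with the class's median, -56.8 kcal/mol plus 3.7 kcal/mol comes to -53.1 kcal/mol, 0.8 kcal/mol from the computed -52.3 kcal/mol, inside the class's margin of 1.2 kcal/mol; of the two the rule by the count of molecules lands nearer.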